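`C[N+:9]([C-:3](c1ccccc1F)[CH:4]=[CH2:7])=[CH2:6]>>C[N:9]1[C:3](c2ccccc2F)=[CH:4][CH2:7][CH2:6]1`

`CO[C-:3]([CH:4]=[CH2:7])[N+:9](C)=[CH2:6]>>CO[C:3]1=[CH:4][CH2:7][CH2:6][N:9]1C`

Each of the two reactions drawn here, read from left to right, is a 1,5-electrocyclisation of a C-vinyl azomethine ylide.

The 2-fluorophenyl member and the methoxy member share one skeleton: a chain of five atoms, C6, N9, C3, C4 and C7, with a methyl group on N9. In each reactant N9 carries the formal positive charge and is double-bonded to the methylene carbon C6, C3 carries the formal negative charge, and C4 is double-bonded to the terminal methylene carbon C7. The two ends of the chain are joined in the reaction: the C6-C7 bond forms. As drawn, no bond breaks. N9-C6 drops to a single bond, C4-C7 drops to a single bond, and C3-C4 rises to a double bond. The formal charges vanish. The one group that is changed sits on C3, the middle atom of the chain, two bonds from either end of the new bond. In the 2-fluorophenyl member, C3 carries a benzene ring with a fluorine on the ring carbon next to the point of attachment; in the methoxy member, C3 carries an oxygen that bears a methyl group. Each product is a neutral five-membered ring holding one nitrogen atom and one carbon-carbon double bond, and the changed group stays on a ring carbon next to that nitrogen.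

A gap is called only where it is larger than 1.0 kcal/mol; all barriers here come from one level, B3LYP-D3(BJ)/def2-SVP, in the gas phase; both kinds of energy rest on the geometries computed at B3LYP-D3(BJ)/def2-SVP, and the harmonic frequencies are computed there too; either member's barrier starts from the reactant at its lowest located minimum; the zero-point-corrected energy is the electronic energy plus the zero-point energy of the harmonic vibrations. In electronic energy the calculation gives 12.0 kcal/mol for the 2-fluorophenyl member and 10.0 kcal/mol for the methoxy member; the gap is 2.0 kcal/mol, and the lower barrier is the methoxy member's. In the zero-point-corrected energy, the 2-fluorophenyl member has a barrier of 11.8 kcal/mol and the methoxy member one of 9.9 kcal/mol: the methoxy member has the lower barrier, by 1.9 kcal/mol. Going from electronic energy to the zero-point-corrected energy, the barrier of the 2-fluorophenyl member moves by -0.2 kcal/mol, that of the methoxy member by -0.1 kcal/mol: the gap (the methoxy member's barrier less the 2-fluorophenyl member's) goes from -2.0 kcal/mol to -1.9 kcal/mol and so moves by 0.1 kcal/mol. With 123 pairs of 79 reactions of this class counted, a single barrier moves by a median of 0.2 kcal/mol, the gap of a pair by a median of 0.1 kcal/mol, signs left aside; eight of ten gaps stay within 0.3 kcal/mol; among the 61 pairs with a called gap in electronic energy the order is the same in the zero-point-corrected energy for 61, the other way round for none and too close to call for none; the count takes in this pair too. For a further pair of this class, the gap in the zero-point-corrected energy is usually found within 0.3 kcal/mol of the gap in electronic energy; a barrier by itself moves by 0.2 kcal/mol in the median, at least twice as far as a gap (0.1 kcal/mol); none of these numbers says how accurate the harmonic treatment is. Worked on this pair: a move of 0.1 kcal/mol, within the allowance of 0.3 kcal/mol; the methoxy member has the lower barrier in electronic energy and in the zero-point-corrected energy alike: the order holds.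

How often such an estimate holds was counted on some computed cases of the class; for further cases it may hold less often.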